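In `COC(=O)[N-:3][N+:9](C)=[CH2:1].c1cc([C:5]#[CH:8])co1>>COC(=O)[N:3]1[N:9](C)[CH2:1][CH:8]=[C:5]1c1ccoc1`, N3 carries the methoxycarbonyl group and the negative charge, N9 carries a methyl group and the positive charge, and C1 is a methylene end. On the other partner, C5 bears the furan ring and C8 bears a hydrogen. Two bonds form, C1-C8 and N3-C5. C1-N9 drops to a single bond. C5 and C8 are joined by a triple bond in the alkyne and by a double bond in the product, which holds a new five-membered ring.

The step drawn here, read from left to right, is a 1,3-dipolar cycloaddition of an azomethine imine to an alkyne.

The saddle point and the minima on both sides were optimised at B3LYP-D3(BJ)/def2-SVP, in gas phase. Every other level here is a single point on those structures. Unless the sentence names something else, read every energy as electronic energy at B3LYP-D3(BJ)/def2-SVP in the gas phase and every barrier as measured from the separated molecules. How high is the barrier at the level of the geometry, what is the reaction energy there, and what do the other levels give for these structures?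

The calculation finds a 2.8 kcal/mol barrier in electronic energy above the separated molecules at B3LYP-D3(BJ)/def2-SVP in the gas phase. The two sides of the step stand apart by a reaction energy that comes to -62.2 kcal/mol in electronic energy between the separate, relaxed molecules of the two sides at B3LYP-D3(BJ)/def2-SVP in the gas phase.

What does a second basis set give on these structures? The saddle point now has a 1.9 kcal/mol barrier in electronic energy above the separated molecules at B3LYP-D3(BJ)/6-31G(d)//B3LYP-D3(BJ)/def2-SVP in the gas phase. In electronic energy in the gas phase, the change from B3LYP-D3(BJ)/def2-SVP to B3LYP-D3(BJ)/6-31G(d)//B3LYP-D3(BJ)/def2-SVP moves the barrier, counted from the separated molecules, by 0.9 kcal/mol: the two values count as about the same. For the two sides, this basis set brings a reaction energy that comes to -62.1 kcal/mol in electronic energy between the separate, relaxed molecules of the two sides at B3LYP-D3(BJ)/6-31G(d)//B3LYP-D3(BJ)/def2-SVP in the gas phase.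

And what if the count starts at the two partners already in contact? Here the calculation has an 11.2 kcal/mol barrier in electronic energy above the complex of the two partners at B3LYP-D3(BJ)/6-31G(d)//B3LYP-D3(BJ)/def2-SVP in the gas phase. The depth of the complex is no sharp number here: in a double-zeta basis close partners borrow each other's basis functions, and that lowers both the complex and the transition state by a few kcal/mol against the separated molecules.

What comes of the step with a third basis set? The saddle point carries a 6.9 kcal/mol barrier in electronic energy above the separated molecules at B3LYP-D3(BJ)/def2-TZVP//B3LYP-D3(BJ)/def2-SVP in the gas phase. In electronic energy in the gas phase, the change from B3LYP-D3(BJ)/def2-SVP to B3LYP-D3(BJ)/def2-TZVP//B3LYP-D3(BJ)/def2-SVP raises the barrier, counted from the separated molecules, by 4.1 kcal/mol. The two sides stand apart by a reaction energy that comes to -53.2 kcal/mol in electronic energy between the separate, relaxed molecules of the two sides at B3LYP-D3(BJ)/def2-TZVP//B3LYP-D3(BJ)/def2-SVP in the gas phase.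

Which values belong to a different functional on that basis set? Single points on the saddle point yield a 5.5 kcal/mol barrier in electronic energy above the separated molecules at PBE0-D3(BJ)/def2-TZVP//B3LYP-D3(BJ)/def2-SVP in the gas phase. In electronic energy in the gas phase, the change from B3LYP-D3(BJ)/def2-SVP to PBE0-D3(BJ)/def2-TZVP//B3LYP-D3(BJ)/def2-SVP raises the barrier, counted from the separated molecules, by 2.7 kcal/mol. Between the two sides the calculation has a reaction energy that comes to -63.6 kcal/mol in electronic energy between the separate, relaxed molecules of the two sides at PBE0-D3(BJ)/def2-TZVP//B3LYP-D3(BJ)/def2-SVP in the gas phase.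

What do the two remaining levels give? The first of them assigns the step an 8.0 kcal/mol barrier in electronic energy above the separated molecules at M06-2X/6-311+G(d,p)//B3LYP-D3(BJ)/def2-SVP in the gas phase. In electronic energy in the gas phase, the change from B3LYP-D3(BJ)/def2-SVP to M06-2X/6-311+G(d,p)//B3LYP-D3(BJ)/def2-SVP raises the barrier, counted from the separated molecules, by 5.2 kcal/mol. The two sides of the step are separated by a reaction energy that comes to -59.1 kcal/mol in electronic energy between the separate, relaxed molecules of the two sides at M06-2X/6-311+G(d,p)//B3LYP-D3(BJ)/def2-SVP in the gas phase.

The last level assigns the step an 8.6 kcal/mol barrier in electronic energy above the separated molecules at ωB97X-D/6-311+G(d,p)//B3LYP-D3(BJ)/def2-SVP in the gas phase. In electronic energy in the gas phase, the change from B3LYP-D3(BJ)/def2-SVP to ωB97X-D/6-311+G(d,p)//B3LYP-D3(BJ)/def2-SVP raises the barrier, counted from the separated molecules, by 5.8 kcal/mol. For the two sides it yields a reaction energy that comes to -61.1 kcal/mol in electronic energy between the separate, relaxed molecules of the two sides at ωB97X-D/6-311+G(d,p)//B3LYP-D3(BJ)/def2-SVP in the gas phase.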